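Take the step as drawn, and start with the groups on and next to its two reacting carbons: `O=[C:7]=[CH:4]/[CH:2]=[CH:6]\[CH:8]=[CH:1]\C1CCCC1>>O=[C:7]1[CH:4]=[CH:2][CH:6]=[CH:8][C@H:1]1C1CCCC1`. The step drawn here, read from left to right, is a six-electron ring closure of a dienylketene to a cyclohexa-2,4-dienone. What sits at the two ends of the chain? C7 is the ketene carbon: it bears the oxygen and no hydrogen, and its neighbour C4 bears one hydrogen. C1, at the other end, bears one hydrogen and a cyclopentyl group, and its neighbour C8 bears one hydrogen. Between C4 and C8 stand C2 and C6, each with one hydrogen. The C2-C6 double bond is drawn cis, with C4 and C8 on the same side. The C8-C1 double bond is drawn trans, with C6 and the cyclopentyl group on opposite sides. Which bond is new? C7-C1 forms, and a six-membered ring closes. What of the others? C7-C4, C2-C6 and C8-C1 each drop to a single bond, while C4-C2 and C6-C8 each rise to a double bond. In the product, C7 is a ring ketone carbon, and C1 is a stereocentre drawn with one configuration. Nothing was optimised in a solvent model: the gas-phase geometries are kept, and the energy in such a model is computed on them as they are; the zero of every barrier is the minimum at the reactant end of the path; one level serves throughout, B3LYP-D3(BJ)/def2-SVP, and the energies are electronic. This step's barrier is 5.4 kcal/mol in the gas phase and 5.3 kcal/mol in a conductor-like polarizable continuum model of toluene; the shift with the change of medium is -0.1 kcal/mol. Among the steps counted for the class, 67 in all, a median shift of -0.2 kcal/mol is found, and a span of -0.3 kcal/mol to -0.1 kcal/mol for eight of ten; this step is one of the counted; it lies at the upper edge of that span. If a further step of this class is in question, the estimate of the barrier in the conductor-like model of toluene is the value in the gas phase less 0.2 kcal/mol; the margin that goes with the estimate is 0.1 kcal/mol (so far does the span reach from its median); that margin is on the change of medium alone. This step's barrier by the rule is 5.4 kcal/mol less 0.2 kcal/mol, which is 5.2 kcal/mol; the barrier computed in the conductor-like model of toluene is 5.3 kcal/mol, a distance of 0.1 kcal/mol, inside the margin; with nothing taken off the gap would be the same, 0.1 kcal/mol.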